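`[H]/[N:8]=[C:6]1/[C:5](=O)O[CH:2]=[C:9]1C`

One bond has to be made and one has to be broken: C5-C2 forms and C5-C6 breaks. The whole change, with labels on the reacting atoms, is `[H]/[N:8]=[C:6]1/[C:5](=O)O[CH:2]=[C:9]1C>>C[C:9]([CH:2]1O[C:5]1=O)=[C:6]=[NH:8]`.

What do the drawn structures say about these atoms? In the reactant `[H]/[N:8]=[C:6]1/[C:5](=O)O[CH:2]=[C:9]1C`, C5 is the carbonyl carbon of a five-membered ring. Within that ring it is bonded to C6 on one side and to the ring oxygen on the other. C6 carries the imine nitrogen N8 outside the ring and is joined to C9, which bears the methyl group. C9 is double-bonded to C2, and C2 is bonded to the ring oxygen.

What becomes of them in the product `C[C:9]([CH:2]1O[C:5]1=O)=[C:6]=[NH:8]`? C5 has left C6 and is now attached to C2. C5, C2 and the oxygen make up a three-membered ring that keeps the carbonyl group. C9-C2 drops to a single bond, and C6-C9 rises to a double bond. C6 stays double-bonded to N8, so it now stands between two double bonds. The carbonyl carbon thus moves from one end of the chain C6, C9, C2 to the other end.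

Four questions are open. How high is the energy along the way? Where on the path does the transition state lie? How do C5-C2 and C5-C6 stand at chosen points of the path? Do the bonds change in one go or in separate phases?

Two conventions come before any number. For the energies, unless something else is named, an energy here is an electronic energy at B3LYP-D3(BJ)/def2-SVP in the gas phase, and a barrier is counted from the minimum at the reactant end of the path. For the bonds, the bond orders are of Wiberg's kind, in the IAO basis.

Where do the bonds of C5 to its old and its new partner stand in the middle of the path? The things to look at are the two distances from C5 and the two bond orders that belong to them: at 52% of the stretch of the path in which the bonds change the electronic energy at B3LYP-D3(BJ)/def2-SVP in the gas phase is 87.1 kcal/mol above the minimum at the reactant end of the path, with C5-C2 at 1.86 Å (bond order 0.33), C5-C6 at 2.06 Å (0.42).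

Where does each of the two bonds reach its midpoint? In the calculation C5-C6 is half changed at 49% of the stretch of the path in which the bonds change, and C5-C2 is half changed at 60% of that stretch.

Where is the top of the profile? As computed, the transition state comes at 60% of that stretch. Judged by how far the bond changes have come, the transition state is central.

How high is that top? The path itself has a barrier of 89.7 kcal/mol in electronic energy above the minimum at the reactant end of the path at B3LYP-D3(BJ)/def2-SVP in the gas phase. A single-point energy on the same geometries gives a barrier of 89.8 kcal/mol in electronic energy above the minimum at the reactant end of the path at ωB97M-V/def2-TZVP//B3LYP-D3(BJ)/def2-SVP in the gas phase.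

Is there one phase of bond change or several? On this, along the path the bonds change in one stage.

What remains is the product side of the top. The same two distances from C5 are the ones to watch there, now with the small ring closing around C5, C2 and the oxygen: at 74% of the stretch of the path in which the bonds change the electronic energy at B3LYP-D3(BJ)/def2-SVP in the gas phase is 83.8 kcal/mol above the minimum at the reactant end of the path, with C5-C2 at 1.72 Å (bond order 0.67), C5-C6 at 2.23 Å (0.15).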